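On the board we have `[O:1]=[CH2:3].[H]/N=[CH:9]/[C:5](C)(O)[OH:2]>>C[C:5](O)=[O:2].[H]/N=[CH:9]/[CH2:3][OH:1]`. The forecaster thought of a concerted group transfer through a cyclic arrangement of six atoms. Partner A is `[H]/N=[CH:9]/[C:5](C)(O)[OH:2]`, which bears O2, H2, C5 and C9, and partner B is `[CH2:3]=[O:1]`, which bears O1 and C3. Let us read the drawing slowly. C5 carries a methyl group, two hydroxyl groups and C9, and C9 is the imine carbon, doubly bonded to nitrogen. O2 is one of the hydroxyl oxygens, and H2 is its hydrogen. Across the arrow, C3 is joined to C9, the former H2 is bonded to O1, C5 is doubly bonded to O2, the double bond between C3 and O1 has become single, and the bond between C9 and C5 is gone. The forecaster pictured the ring as O2, H2, O1, C3, C9 and C5.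

The forecaster reasoned that the collapse at C5 to a carbonyl group should be strongly favorable. It reasoned that the imine on C9 should spread the charge developing there and lower the cost of the fragmentation, but the premise is mistaken: C9 is the imine carbon itself, and a charge left in its σ orbital is not conjugated with the imine π bond. The forecaster argued that the hydroxyl groups on C5 would help the carbonyl end, but that C9-C5 would still have to stretch. The forecaster expected one carbon-carbon bond to be lost and another to be made in the same step, with the proton relayed around the ring, and judged that this would keep the cost of the step up.

The forecaster expected the proton to move roughly in step with the heavy atoms. It reasoned that O2 would give up the proton readily and that O1 would only be turning into an acceptor. The proton should stand somewhat past the midpoint, still bridging O2 and O1. The forecaster concluded that the transition state would sit centrally, with both carbon-carbon bonds partly developed and the proton shared.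

Now we turn to the calculation. Unless something else is named, an energy here is an electronic energy at B3LYP-D3(BJ)/def2-SVP in the gas phase, and a barrier is counted from the complex of the two partners. Across the step we have a -28.6 kcal/mol reaction energy in electronic energy between the minima at the two ends of the path at B3LYP-D3(BJ)/def2-SVP in the gas phase. For the climb the calculation gives a barrier in electronic energy above the complex of the two partners at B3LYP-D3(BJ)/def2-SVP in the gas phase that comes to 44.6 kcal/mol. The blind forecast of 29.0 kcal/mol for the barrier in electronic energy above the complex of the two partners at B3LYP-D3(BJ)/def2-SVP in the gas phase was 15.6 kcal/mol too low.

Let us go to the transition state itself. The path runs in one stage. We begin with the proton, and on the O2 side we have H2-O2 at 0.97 Å at the reactant end of the path and H2-O2 at 1.01 Å at the transition state. The forecast of 1.10 Å for H2-O2 was 0.09 Å too long, which counts as a hit. On the O1 side the optimised structure has O1-H2 at 1.63 Å. The forecast of 1.35 Å for O1-H2 was 0.28 Å too short.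

The carbon frame around C9 comes next, with C9-C5 at 1.54 Å at the reactant end of the path and C9-C5 at 2.04 Å at the transition state. On the other side of C9 we write down C3-C9 at 1.98 Å and C3-C9 at 1.51 Å at the product end of the path.

For the frontier orbitals, the gap from the HOMO of partner A to the LUMO of partner B, 6.1 eV, is smaller than the gap from the HOMO of partner B to the LUMO of partner A, 6.6 eV. We need one convention on the board: by bond order is meant the Wiberg bond order in the IAO basis, by charge the IAO charge. Across the two partners, partner A has given up 0.21 e of charge at the transition state, and partner B has taken up 0.21 e of charge at the transition state.

The two bonds between carbon and oxygen in the ring carry a bond order of 1.16 for C5-O2 at the transition state and a bond order of 1.44 for C3-O1. On the receiving oxygen we find a charge of -0.42 e on O1 at the reactant end of the path and a charge of -0.51 e on O1 at the transition state.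

Now the four bonds that form or break. C3-C9 has made 46% of its change in bond order, and C9-C5 has made 56% of its change in bond order. For the proton, O1-H2 has made 13% of its change in bond order, and H2-O2 has made 15% of its change in bond order. The proton thus lags behind the two carbon-carbon bonds, though the forecaster expected it to move roughly in step. It also stands short of the midpoint, and not past it as forecast. On average the four forming and breaking bonds stand at 33% of their change in bond order. The blind forecast that the transition state would be central does not hold: this is an early transition state.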